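`COc1ccc(C[CH:2]=[O+:5][BH3-:8])cc1`

The bonds to be made and broken are H8-C2, which forms, and B8-H8, which breaks, in the reaction `COc1ccc(C[CH:2]=[O+:5][BH3-:8])cc1>>COc1ccc(C[CH2:2][O:5][BH2:8])cc1`. As drawn, from left to right, this step is a hydride shift from boron to carbon in the Lewis adduct of a borane and a carbonyl compound. In the left-hand structure, C2 is joined by a double bond to O5, and O5 is joined by a single bond to B8. O5 carries a formal positive charge, while B8 bears three hydrogens and carries a formal negative charge. H8 is one of those three hydrogens. C2 bears one hydrogen of its own and a methylene group, and that methylene group links it to a benzene ring with a methoxy group para to the chain. In the right-hand structure, the former H8 sits on C2, which now bears two hydrogens and the methylene group. C2-O5 drops to a single bond. B8 now bears two hydrogens, and neither O5 nor B8 carries a formal charge. O5 stands between C2 and B8 on both sides of the arrow, so H8 moves between two atoms that are both bonded to O5. The methoxy group, the ring and the methylene group are drawn alike on both sides. Each side of the arrow holds the same atoms, and only their bonds differ.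

The setting, unless another is named: electronic energy, B3LYP-D3(BJ)/def2-SVP, the gas phase, with a barrier measured from the minimum at the reactant end of the path. The charges are IAO charges and the bond orders are of Wiberg's kind, in the IAO basis. The atoms to watch are H8, B8 and C2. 2% into the stretch of the path in which the bonds change, the electronic energy at B3LYP-D3(BJ)/def2-SVP in the gas phase stands at 15.6 kcal/mol above the minimum at the reactant end of the path; H8-C2 is 2.10 Å long (bond order 0.06), B8-H8 is 1.24 Å long (0.88). Where does the transition state lie? The transition state comes at 4% of the stretch of the path in which the bonds change, and judged by how far the bond changes have come at the transition state, 7% on average (under 40% early, over 60% late), the transition state is early; the per cent of the stretch says where it lies on the way, which is another measure. How high is the barrier for H8 on its way from B8 to C2? The path carries a barrier that comes to 15.7 kcal/mol above the minimum at the reactant end of the path, in electronic energy at B3LYP-D3(BJ)/def2-SVP in the gas phase. Beside it stands a barrier that comes to 14.2 kcal/mol above the minimum at the reactant end of the path, in electronic energy at ωB97M-V/def2-TZVP//B3LYP-D3(BJ)/def2-SVP in the gas phase. The path runs in one stage. How long are H8-C2 and B8-H8 further along, and what are their bond orders? 49% into the stretch of the path in which the bonds change, the electronic energy at B3LYP-D3(BJ)/def2-SVP in the gas phase stands at 0.2 kcal/mol above the minimum at the reactant end of the path; H8-C2 is 1.29 Å long (bond order 0.57), B8-H8 is 1.45 Å long (0.32). From the point at 49% of that stretch the energy has 37.0 kcal/mol yet to fall to the minimum at the product end of the path. The step has a reaction energy of -36.8 kcal/mol between the minima at the two ends of the path, in electronic energy at B3LYP-D3(BJ)/def2-SVP in the gas phase.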